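Start with what you can read off the drawing, the groups on and next to the reacting atoms: `Fc1cc(F)cc([C:4]2=[CH:3][CH2:8]O[CH2:7]2)c1>>Fc1cc(F)cc(-[c:4]2[cH:3][cH:8]o[cH:7]2)c1.[H][H]`. The step drawn here, read from left to right, is a loss of dihydrogen from a five-membered ring (a 1,4-elimination across the ring). What is the reactant? It is `Fc1cc(F)cc([C:4]2=[CH:3][CH2:8]O[CH2:7]2)c1`, a ring of four carbons and one oxygen, with a carbon-carbon double bond between C3 and C4. Which atoms give up hydrogen? C7 and C8, two methylene carbons, each bonded to the ring oxygen. What sits next to them? C8 has C3 as its carbon neighbour, and C3 carries one hydrogen. C7 has C4 as its carbon neighbour, and C4 carries a phenyl ring with two fluorine atoms, each meta to the bond that joins the phenyl ring to C4. And the product side? You find two molecules there: `Fc1cc(F)cc(-[c:4]2[cH:3][cH:8]o[cH:7]2)c1`, a furan with the fluorinated phenyl ring at C4, and `[H][H]`, dihydrogen. What is new? H8-H7 forms, joining a hydrogen from C8 to a hydrogen from C7. What is gone? H8-C8 breaks, and C7-H7 breaks. Inside the ring, C8-C3 rises to a double bond, C4-C7 rises to a double bond, and C3-C4 drops to a single bond.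

Reaction energies are differences between the separate, relaxed molecules of the two sides; the comparison is of electronic energies in the gas phase; the geometries come from B3LYP-D3(BJ)/def2-SVP and stay the same at both levels. From B3LYP/def2-SVP to B3LYP-D3(BJ)/def2-SVP this step's reaction energy goes from 11.9 kcal/mol to 13.5 kcal/mol: a shift of +1.6 kcal/mol. Among the 210 steps counted for this class, the shift has a median of +1.7 kcal/mol, eight of ten from +1.4 kcal/mol to +2.1 kcal/mol; among those counted, this step lies inside that span. For a further step of this class, the reaction energy at B3LYP-D3(BJ)/def2-SVP is estimated as the one at B3LYP/def2-SVP plus 1.7 kcal/mol, give or take 0.4 kcal/mol, that span's farthest reach from its median; such a margin covers the move from one level to the other and says nothing of the error left at the second. Applied to this step, the rule turns 11.9 kcal/mol into 13.6 kcal/mol (plus 1.7 kcal/mol); the value computed at B3LYP-D3(BJ)/def2-SVP is 13.5 kcal/mol, a gap of 0.1 kcal/mol, inside the margin.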